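`C[C-:5](O)[NH+:2]=[CH2:8].O[CH:9]=[CH2:4]`

Look at the ring of atoms in which the bonds change: C5, N2, C8, C9 and C4, a ring of five reacting atoms at the saddle point. Three of them come from `C[C-:5](O)[NH+:2]=[CH2:8]`. There C5 carries the formal negative charge, a methyl group and a hydroxyl group, while N2 carries the positive charge and is drawn with a double bond to the methylene carbon C8. The other two come from `O[CH:9]=[CH2:4]`, where C9 bears a hydroxyl group and C4 is the methylene end of the double bond.

What has to happen? C5-C4 forms and C9-C8 forms, and that closes the product `C[C:5]1(O)[CH2:4][CH:9](O)[CH2:8][NH:2]1`. In the drawn structures C9-C4 drops to a single bond, and C8-N2 drops to a single bond as well. The formal charges on C5 and N2 are gone in the product.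

Now you need an energy, and an energy always needs a convention. Here it is: barriers are counted from the separated molecules; unless something else is named they are given in electronic energy, in the gas phase, at B3LYP-D3(BJ)/def2-SVP. That is also the level at which the saddle point and the minima on both sides were optimised; every other level is a single point on those structures.

How high is the climb at the geometry's own level? The calculation finds a barrier of 0.7 kcal/mol in electronic energy above the separated molecules at B3LYP-D3(BJ)/def2-SVP in the gas phase.

What do you get at the next level? The answer is a barrier of 2.1 kcal/mol in electronic energy above the separated molecules at M06-2X/def2-TZVP//B3LYP-D3(BJ)/def2-SVP in the gas phase. As for the shift, going from B3LYP-D3(BJ)/def2-SVP to M06-2X/def2-TZVP//B3LYP-D3(BJ)/def2-SVP, in electronic energy in the gas phase, raises the barrier, counted from the separated molecules, by 1.5 kcal/mol.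

And the third level? Here the same step has a barrier of 2.3 kcal/mol in electronic energy above the separated molecules at ωB97M-V/def2-TZVP//B3LYP-D3(BJ)/def2-SVP in the gas phase. Against the geometry's own level, going from B3LYP-D3(BJ)/def2-SVP to ωB97M-V/def2-TZVP//B3LYP-D3(BJ)/def2-SVP, in electronic energy in the gas phase, raises the barrier, counted from the separated molecules, by 1.6 kcal/mol.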